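`CC[C@@:8]1(c2ccc(Cl)cc2)[CH2:3][C:7](=O)[O:5]1>>CC[C:8](c1ccc(Cl)cc1)=[O:5].O=[C:7]=[CH2:3]`

`CC[C@@:8]1(c2ccccc2OC)[CH2:3][C:7](=O)[O:5]1>>CC[C:8](c1ccccc1OC)=[O:5].O=[C:7]=[CH2:3]`

The pair shown is made of two reactions of a single class: from left to right as drawn, a [2+2] cycloreversion of a beta-lactone to a ketene and a carbonyl compound each time.

One group differs between the two structures: the substituent on C8 is a 4-chlorophenyl group in the 4-chlorophenyl member and a 2-methoxyphenyl group in the 2-methoxyphenyl member. On the left-hand side of each reaction stands one molecule, built on a four-membered lactone ring. The atoms of that ring are C8, C3, C7 and O5, in that sequence, with O5 closing back onto C8. C7 is the carbonyl carbon, C3 is a methylene carbon, and C8 carries an ethyl group and the benzene ring. On the right-hand side stand two molecules: a ketone with O5 as the carbonyl oxygen on C8, and ketene, made up of C3, C7 and the carbonyl oxygen of C7. In both members the C3-C8 bond breaks and the O5-C7 bond breaks, so the lactone ring opens. The C8-O5 bond rises to a double bond, and the C3-C7 bond rises to a double bond. The changed group sits directly on C8, one of the atoms whose bonds change, on both sides of the reaction: on a lactone ring carbon at the left, on the ketone's carbonyl carbon at the right. In the 4-chlorophenyl member the chlorine stands on the benzene ring position opposite the link to C8; in the 2-methoxyphenyl member the methoxy group stands on the position next to that link.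

Neither the kind of energy nor the medium changes: each number is an electronic reaction energy in the gas phase; two reaction energies within 1.0 kcal/mol of each other are too close to call; otherwise the more negative one is named as the lower; structures are not part of the comparison: reactants and products are those optimised at B3LYP-D3(BJ)/def2-SVP for both levels; one definition serves both members: right-hand side less left-hand side, taken between the separate, relaxed molecules of the two sides.

The 4-chlorophenyl member has a reaction energy of 19.3 kcal/mol at B3LYP/def2-SVP, the 2-methoxyphenyl member one of 21.9 kcal/mol: the 4-chlorophenyl member is lower in reaction energy by 2.6 kcal/mol.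

At B3LYP-D3(BJ)/def2-SVP the reaction energy of the 4-chlorophenyl member is 25.5 kcal/mol and that of the 2-methoxyphenyl member 28.5 kcal/mol: a difference of 3.0 kcal/mol, and the 4-chlorophenyl member lies lower.

On paper, the 2-methoxyphenyl member's reaction forwards and the 4-chlorophenyl member's backwards add up to an exchange, whose energy is the 2-methoxyphenyl member's reaction energy less the 4-chlorophenyl member's.

The shifts from B3LYP/def2-SVP to B3LYP-D3(BJ)/def2-SVP are +6.2 kcal/mol (the 4-chlorophenyl member) and +6.6 kcal/mol (the 2-methoxyphenyl member); the difference between the two changes by 0.4 kcal/mol, from +2.6 kcal/mol to +3.0 kcal/mol.

The count for this class covers 170 pairs built from 138 reactions: 0.4 kcal/mol is the median size of a difference's change, 5.2 kcal/mol that of a reaction energy's shift; in eight pairs out of ten the change is 0.7 kcal/mol or less; a lower member can be named at B3LYP/def2-SVP in 134 pairs: at B3LYP-D3(BJ)/def2-SVP the same member is lower in 130, the other in none, and the call is too close in 4; this pair was itself counted.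

If the pair is a new one of this class, the difference at B3LYP/def2-SVP is kept as the estimate at B3LYP-D3(BJ)/def2-SVP, with 0.7 kcal/mol either way covering eight cases out of ten; of the 134 ranked pairs the ranking survives in 130; one reaction energy alone shifts by 5.2 kcal/mol in the median, at least double the 0.4 kcal/mol of a difference; whether either level is right in itself, these counts do not say.

For this pair the rule is off by 0.4 kcal/mol, a miss within the 0.7 kcal/mol that covers eight pairs in ten; the ranking is the same both times: the 4-chlorophenyl member lies lower at B3LYP/def2-SVP and at B3LYP-D3(BJ)/def2-SVP.

How often such an estimate holds was counted on some computed cases of the class; for further cases it may hold less often.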